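Take the drawing first: `COC(=O)C[N+:2](=[CH2:8])[O-:4].N#Cc1cccc([C:3]#[CH:9])c1>>COC(=O)C[N:2]1[CH2:8][CH:9]=[C:3](c2cccc(C#N)c2)[O:4]1`. The left side shows a nitrone, where N2 carries O4, the methylene end C8 and the group that varies. Beside it stands the terminal alkyne `[CH:9]#[C:3]c1cccc(C#N)c1`, with C3 on an aryl ring that has a cyano group in the meta position and C9 at the open end, bearing its hydrogen. Two bonds form, C8-C9 and O4-C3, while C8-N2 drops to a single bond and C3-C9 drops from a triple to a double bond. The product is a five-membered ring made of N2, C8, C9, C3 and O4.

The one change is the group on N2: (methoxycarbonyl)methyl in the member drawn, cyclopropyl in the other, `[CH2:8]=[N+:2]([O-:4])C1CC1`. N2 forms no new bond itself; its neighbours C8 and O4 do.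

From these structures the forecaster reasoned that the cyano group would pull electron density out of the triple bond. The nitrone should then be the electron-rich partner, and anything that adds density to it should help both bonds begin. The forecaster thought the ester would draw density away from N2 and from C8. Cyclopropyl was thought to feed density into N2, and that should make its nitrone the better partner. The forecaster expected the cyclopropyl member to have the lower barrier, and it guessed a figure for the gap.

For the numbers, energies are given in electronic energy at ωB97M-V/def2-TZVP//B3LYP-D3(BJ)/def2-SVP in the gas phase and a barrier is counted from the separated molecules, unless something else is named. The blind forecast that the cyclopropyl member would have the lower barrier does not hold: the barrier in electronic energy above the separated molecules at ωB97M-V/def2-TZVP//B3LYP-D3(BJ)/def2-SVP in the gas phase for the (methoxycarbonyl)methyl member, 8.4 kcal/mol, is lower than that for the cyclopropyl member, 11.9 kcal/mol. As to the size of the gap, the blind forecast of 1.5 kcal/mol for the gap by which the cyclopropyl member would lie below the other, both barriers taken in electronic energy above the separated molecules at ωB97M-V/def2-TZVP//B3LYP-D3(BJ)/def2-SVP in the gas phase, came out 5.0 kcal/mol too large. Side by side in the calculation, the barrier in electronic energy above the separated molecules at ωB97M-V/def2-TZVP//B3LYP-D3(BJ)/def2-SVP in the gas phase of the cyclopropyl member lies 3.5 kcal/mol above that of the (methoxycarbonyl)methyl member. A second pair of barriers stands beside these: the barrier in electronic energy above the separated molecules at B3LYP-D3(BJ)/def2-SVP in the gas phase for the (methoxycarbonyl)methyl member, 2.0 kcal/mol, is lower than that for the cyclopropyl member, 5.9 kcal/mol.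

Now to the transition states themselves. For the charges that come up below, the bond orders are of Wiberg's kind, in the IAO basis and the charges are IAO charges, at B3LYP-D3(BJ)/def2-SVP. The group stands on N2, and C8 is the carbon bonded to N2. Start with its new bond to C9. C8-C9 at the transition state of the (methoxycarbonyl)methyl member, 2.16 Å, is longer than that bond at the transition state of the cyclopropyl member, 2.07 Å. O4 is the other neighbour of N2, and its new bond goes to C3. O4-C3 at the transition state of the (methoxycarbonyl)methyl member, 2.26 Å, is shorter than that bond at the transition state of the cyclopropyl member, 2.33 Å. Looking within a single structure, at the transition state of the cyclopropyl member, C8-C9 is further along than O4-C3. As for the atoms at the ends of these bonds, the two members are about the same in the charge on C8, the charge on O4, the charge on C9 and the charge on C3, all at the transition state. On the position along the path, the transition state is early in both members. Where the step ends, the reaction energy in electronic energy between the separate, relaxed molecules of the two sides at ωB97M-V/def2-TZVP//B3LYP-D3(BJ)/def2-SVP in the gas phase for the (methoxycarbonyl)methyl member, -56.2 kcal/mol, is lower than that for the cyclopropyl member, -53.0 kcal/mol.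

Does the C8-C9 distance at the transition state go along with the barrier here?

In this pair the lower barrier in electronic energy above the separated molecules at ωB97M-V/def2-TZVP//B3LYP-D3(BJ)/def2-SVP in the gas phase goes with the longer C8-C9 distance at the transition state.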